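I begin where the forecaster began, with the two structures: `C1COC([c:5]2[c:2]([O:3][CH2:7][CH:4]=[CH2:6])[cH:13][cH:10][cH:11][cH:9]2)O1>>C1COC([C@:5]2([CH2:6][CH:4]=[CH2:7])[C:2](=[O:3])[CH:13]=[CH:10][CH:11]=[CH:9]2)O1`. The step drawn here, read from left to right, is a Claisen-type [3,3]-sigmatropic rearrangement of an allyl vinyl or allyl aryl ether, sulfide or amine.

I read the drawing. C2 carries O3. O3 links the ring to the allyl chain through C7. C5 stands next to C2 and carries the acetal ring. C5-C6 forms. O3-C7 breaks. C2-O3 and C7-C4 rise to double bonds, and C4-C6 drops to a single bond. C5 ends with four carbon neighbours. That much is fixed, and I go on.

The forecaster thought of the aromatic ring. It reasoned that the ring would be given up for a conjugated cyclohexadienone. The forecaster reasoned that the reactant would keep the full benefit of its ring, while the product would pay for losing it. It argued that the acetal on C5 would leave a quaternary carbon that could not return to a phenol within this step. The forecaster expected both effects to push the barrier up. It expected the boat form to cost extra through eclipsing between the allyl carbons and the ring carbons. It expected the acetal group to add pressure against the incoming allyl end. On all of these costs it guessed one figure for the barrier.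

The forecaster then turned to geometry. It expected O3-C7 to be stretched from its equilibrium value. It expected the forming C5-C6 to be somewhat longer than the breaking bond. The forecaster reasoned that one bond would be partly broken and the other partly formed. It concluded that the transition state would be central.

I take the lengths now, starting with the bond to oxygen. The chain hangs there with O3-C7 at 1.44 Å at the reactant end of the path. At the saddle point I read off O3-C7 at 2.28 Å at the transition state. The forecast of 1.98 Å for O3-C7 came out 0.30 Å too short.

The new bond comes next. The finished bond stands with C5-C6 at 1.57 Å at the product end of the path. The optimised saddle point has C5-C6 at 2.32 Å at the transition state. The forecast of 2.25 Å for C5-C6 came out 0.07 Å too short, which counts as a hit.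

One convention before I go on: charges are IAO charges and bond orders are Wiberg bond orders in the IAO basis, at B3LYP-D3(BJ)/def2-SVP. I note a bond order of 0.31 for C5-C6 at the transition state and a bond order of 0.22 for O3-C7. The link from the ring to oxygen shows a bond order of 1.47 for C2-O3. The allyl chain shows a bond order of 1.55 for C7-C4 and a bond order of 1.43 for C4-C6. Around the ring I count a bond order of 1.15 for C5-C2, a bond order of 1.26 for C9-C5 and a bond order of 1.19 for C2-C13. The remaining ring bonds carry a bond order of 1.60 for C13-C10, a bond order of 1.28 for C10-C11 and a bond order of 1.57 for C11-C9.

Charges are worth a glance, each atom beside itself. The oxygen has -0.37 e on O3 at the reactant end of the path and then -0.48 e on O3 at the transition state. The departing carbon has -0.04 e on C7 at the reactant end of the path and then -0.16 e on C7 at the transition state. The receiving ring carbon has -0.04 e on C5 at the reactant end of the path and then -0.06 e on C5 at the transition state. The attacking chain end has -0.28 e on C6 at the reactant end of the path and then -0.19 e on C6 at the transition state.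

How far has each bond come? C5-C6 stands at 33% of its change in bond order. O3-C7 stands at 77% of its change in bond order. On average the two forming and breaking bonds stand at 55% of their change in bond order. The blind forecast that the transition state would be central holds: this is a central transition state. Along the path O3-C7 changes before C5-C6, and along the path the bonds change in one stage.

Energy remains, and I need its convention. The level is ωB97M-V/def2-TZVP//B3LYP-D3(BJ)/def2-SVP in the gas phase, the energies are given in electronic energy and a barrier is counted from the minimum at the reactant end of the path, unless something else is named. The path computed for this step runs through the boat saddle point. The two ends of the step are separated by a reaction energy that comes to 10.1 kcal/mol between the minima at the two ends of the path, in electronic energy at ωB97M-V/def2-TZVP//B3LYP-D3(BJ)/def2-SVP in the gas phase. The climb between them comes out as a 41.9 kcal/mol barrier above the minimum at the reactant end of the path, in electronic energy at ωB97M-V/def2-TZVP//B3LYP-D3(BJ)/def2-SVP in the gas phase. The blind forecast of 36.0 kcal/mol for the barrier in electronic energy above the minimum at the reactant end of the path at ωB97M-V/def2-TZVP//B3LYP-D3(BJ)/def2-SVP in the gas phase came out 5.9 kcal/mol too low.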